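`CO[B-:6](OC)([c:7]1cccc([N+](=O)[O-])c1)[N:2](C)[Cl:9]`

Start with what sits around the reacting atoms. Boron B6 carries a formal negative charge and holds two methoxy groups, an aryl ring through C7, and the nitrogen N2. That nitrogen bears a methyl group and a chlorine, Cl9. The aryl ring has a nitro group meta to C7.

Drawn in full, the step is `CO[B-:6](OC)([c:7]1cccc([N+](=O)[O-])c1)[N:2](C)[Cl:9]>>CO[B:6](OC)[N:2](C)[c:7]1cccc([N+](=O)[O-])c1.[Cl-:9]`.

On the right-hand side, the aryl ring sits on N2, boron B6 is neutral and still has both methoxy groups, and Cl9 stands alone as chloride. Three bonds change: C7-N2 forms, C7-B6 breaks and N2-Cl9 breaks.

As drawn, from left to right, this step is a shift of carbon from boron to nitrogen with loss of chloride.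

The forecaster reasoned that the two methoxy groups would make the boron-carbon bond a better nucleophile and ease the shift. It reasoned that chloride should be a good leaving group, helped by a polar continuum as it departs. The forecaster expected the meta nitro group to make the aryl carbon a poorer migrating group, since the ring should tolerate developing positive charge badly. The forecaster weighed the easy shift against the deactivated ring and expected a barrier somewhat above that of an electron-rich aryl.

For the overall energy, the forecaster expected the products to lie well below the reactant. It reasoned that a strong boron-nitrogen bond should form, with the nitrogen lone pair donating into the empty boron orbital. It reasoned that a nitrogen-carbon bond would replace a weaker boron-carbon bond and that a weak nitrogen-chlorine bond would be lost. It thought the negative charge should also gain by moving from the borate to a well-solvated chloride.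

Now the climb. The setting, unless another is named: electronic energy, ωB97M-V/def2-TZVP//B3LYP-D3(BJ)/ma-def2-SVP (with p functions on hydrogen), a conductor-like polarizable continuum model of tetrahydrofuran, with a barrier measured from the reactant at its lowest located minimum; the geometries were optimised in that medium too.

For this shift, the calculation finds a barrier of 24.7 kcal/mol at ωB97M-V/def2-TZVP//B3LYP-D3(BJ)/ma-def2-SVP (with p functions on hydrogen) in a conductor-like polarizable continuum model of tetrahydrofuran, in electronic energy, above the reactant at its lowest located minimum. The blind forecast of 16.0 kcal/mol for the barrier in electronic energy above the reactant at its lowest located minimum at ωB97M-V/def2-TZVP//B3LYP-D3(BJ)/ma-def2-SVP (with p functions on hydrogen) in a conductor-like polarizable continuum model of tetrahydrofuran lies 8.7 kcal/mol under the calculated value.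

The count can also start at the foot of the path itself. From there, the same saddle point carries a barrier of 21.6 kcal/mol at ωB97M-V/def2-TZVP//B3LYP-D3(BJ)/ma-def2-SVP (with p functions on hydrogen) in a conductor-like polarizable continuum model of tetrahydrofuran, in electronic energy, above the minimum at the reactant end of the path.

Next come other levels on unchanged structures. On the geometries optimised at B3LYP-D3(BJ)/ma-def2-SVP (with p functions on hydrogen), the saddle point's and those of the minima on both sides, the barrier in electronic energy above the reactant at its lowest located minimum in a conductor-like polarizable continuum model of tetrahydrofuran comes to 14.3 kcal/mol at B3LYP-D3(BJ)/ma-def2-SVP (with p functions on hydrogen), 16.8 kcal/mol at B3LYP-D3(BJ)/def2-TZVP, 23.0 kcal/mol at ωB97X-D/def2-TZVP and 24.7 kcal/mol at ωB97M-V/def2-TZVP.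

Three media can then be set against the gas phase. Going from the gas phase to a conductor-like polarizable continuum model of tetrahydrofuran at B3LYP-D3(BJ)/ma-def2-SVP (with p functions on hydrogen), both on the geometries optimised in a conductor-like polarizable continuum model of tetrahydrofuran, in electronic energy, lowers the barrier, counted from the reactant at its lowest located minimum, by 6.4 kcal/mol. Next, going from the gas phase to a conductor-like polarizable continuum model of dichloromethane at B3LYP-D3(BJ)/ma-def2-SVP (with p functions on hydrogen), both on the geometries optimised in a conductor-like polarizable continuum model of tetrahydrofuran, in electronic energy, lowers the barrier, counted from the reactant at its lowest located minimum, by 6.6 kcal/mol. Finally, going from the gas phase to a conductor-like polarizable continuum model of water at B3LYP-D3(BJ)/ma-def2-SVP (with p functions on hydrogen), both on the geometries optimised in a conductor-like polarizable continuum model of tetrahydrofuran, in electronic energy, lowers the barrier, counted from the reactant at its lowest located minimum, by 7.8 kcal/mol.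

That leaves where the step leads. The path closes with a reaction energy of -66.2 kcal/mol at ωB97M-V/def2-TZVP//B3LYP-D3(BJ)/ma-def2-SVP (with p functions on hydrogen) in a conductor-like polarizable continuum model of tetrahydrofuran, in electronic energy, between the minima at the two ends of the path. The level of the geometries gives a reaction energy of -74.1 kcal/mol at B3LYP-D3(BJ)/ma-def2-SVP (with p functions on hydrogen) in a conductor-like polarizable continuum model of tetrahydrofuran, in electronic energy, between the minima at the two ends of the path. The separated sides come to a reaction energy of -57.1 kcal/mol at ωB97M-V/def2-TZVP//B3LYP-D3(BJ)/ma-def2-SVP (with p functions on hydrogen) in a conductor-like polarizable continuum model of tetrahydrofuran, in electronic energy, between the separate, relaxed molecules of the two sides. The blind forecast of -45.0 kcal/mol for the reaction energy in electronic energy between the separate, relaxed molecules of the two sides at ωB97M-V/def2-TZVP//B3LYP-D3(BJ)/ma-def2-SVP (with p functions on hydrogen) in a conductor-like polarizable continuum model of tetrahydrofuran lies 12.1 kcal/mol over the calculated value.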